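`C[Si](C)(C)C[C:3]1=[CH:5][C@H:9](C)[O:2]1`

The bonds to make and break lie among O2, C3, C5 and C9 in `C[Si](C)(C)C[C:3]1=[CH:5][C@H:9](C)[O:2]1>>C[Si](C)(C)C[C:3](/[CH:5]=[CH:9]/C)=[O:2]`. On the left stands a four-membered ring of one oxygen and three carbons, with a double bond inside it. Walk round that ring: O2 is bonded to C3, C3 is double-bonded to C5, C5 is bonded to C9, and C9 is bonded back to O2. O2-C9 breaks. That is the one bond lost outright, and no two atoms that stood apart become bonded. The rest is bookkeeping of double bonds. O2-C3 rises to a double bond, which gives a ketone carbonyl. C5-C9 rises to a double bond, which gives the alkene. C3-C5 drops to a single bond. O2 starts with two carbon neighbours, C3 and C9, and ends with C3 alone.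

Now the substituents. C3 carries a methylene that leads to a trimethylsilyl group, and that side chain comes through the step unchanged as drawn. C3 ends as the carbonyl carbon, bonded to O2, to C5 and to that methylene. C5 has one hydrogen on both sides of the arrow. C9 has a hydrogen and a methyl group on both sides as well, and no hydrogen moves anywhere in the step. C9 is a stereocentre on the left and a plain alkene carbon on the right, and the drawn stereocentre is gone. The alkene is drawn trans, with the methyl group on C9 across from C3. On the right, then, stands an open-chain enone with the silylmethyl arm on its carbonyl carbon. One molecule goes in and one comes out, an isomerisation with the ring gone. What I want to know is how high the barrier to opening this ring is.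

Energies are electronic, at B3LYP-D3(BJ)/def2-SVP; the barrier is counted from the minimum at the reactant end of the path; each number in a solvent rests on single points at the gas-phase geometries and is set against the gas phase; 0.5 kcal/mol or less counts as about the same. Opening this ring comes out in the calculation with a barrier of 22.2 kcal/mol in the gas phase. For acetonitrile, the conductor-like model lowers the barrier by 1.5 kcal/mol; SMD lowers it by 1.1 kcal/mol. For toluene, the conductor-like model lowers the barrier by 0.8 kcal/mol; SMD lowers it by 0.5 kcal/mol: the second counts as about the same as in the gas phase. In the conductor-like model the barrier comes out 0.7 kcal/mol lower in acetonitrile than in toluene. The charges are IAO charges. The labelled atoms are O2, C3, C5 and C9 as drawn: O2-C9 breaks, O2-C3 rises to a double bond, C5-C9 rises to a double bond, and C3-C5 drops to a single bond. The labelled atoms bear 0.15 e more charge, whatever its sign, at the transition state than at the reactant end of the path. Take 100 steps computed alike whose labelled atoms bear over 0.10 e more charge, signs aside, at the transition state: acetonitrile in the conductor-like model lowers the barrier in 64 of them, leaves it about the same in 21 and raises it in 15; this step is among the 64 with the lower barrier; in SMD acetonitrile lowers this step's barrier.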